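Two bonds have to be made and none broken in `CC(C)(C)[C:8]#[N+:4][CH2-:5].c1csc([C:6]#[CH:9])c1>>CC(C)(C)[C:8]1=[N:4][CH2:5][C:6](c2cccs2)=[CH:9]1`: C8-C9 and C5-C6. C8 carries the tert-butyl group and is to be joined to C9, the alkyne carbon with the hydrogen. C5, the methylene end, is to be joined to C6, the alkyne carbon with the thiophene ring. C9-C6 and N4-C8 are each drawn triple on the left and double on the right. N4 carries a formal positive charge and C5 a formal negative one on the left, and the product is drawn with no charges at all. The product is one five-membered ring holding one nitrogen, with the thiophene ring as its substituent. The step drawn here, read from left to right, is a 1,3-dipolar cycloaddition of a nitrile ylide to an alkyne.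

Where were the structures found? The saddle point and the minima on both sides were optimised at B3LYP-D3(BJ)/def2-SVP, and every other level named below is a single point on those geometries. What is open is how high the barrier stands, what the reaction energy comes to, and how far each differs from level to level.

How high is the barrier at the geometry's own level? Unless something else is named, barriers are counted from the separated molecules and given in electronic energy, in the gas phase, at B3LYP-D3(BJ)/def2-SVP. The calculation gives a barrier of 4.2 kcal/mol above the separated molecules, in electronic energy at B3LYP-D3(BJ)/def2-SVP in the gas phase. The whole step carries a reaction energy of -95.7 kcal/mol between the separate, relaxed molecules of the two sides, in electronic energy at B3LYP-D3(BJ)/def2-SVP in the gas phase.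

What does a change of basis set alone give, with the geometries held? A single point yields a barrier of 2.9 kcal/mol above the separated molecules, in electronic energy at B3LYP-D3(BJ)/6-31G(d)//B3LYP-D3(BJ)/def2-SVP in the gas phase. The whole step then carries a reaction energy of -99.2 kcal/mol between the separate, relaxed molecules of the two sides, in electronic energy at B3LYP-D3(BJ)/6-31G(d)//B3LYP-D3(BJ)/def2-SVP in the gas phase. And against the geometry's own level? With B3LYP-D3(BJ)/def2-SVP as the reference, B3LYP-D3(BJ)/6-31G(d)//B3LYP-D3(BJ)/def2-SVP gives a barrier, counted from the separated molecules, that is 1.3 kcal/mol lower, in electronic energy in the gas phase.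

Which barrier comes with another functional on the basis set of the geometry's level? The saddle point then shows a barrier of 3.1 kcal/mol above the separated molecules, in electronic energy at PBE0-D3(BJ)/def2-SVP//B3LYP-D3(BJ)/def2-SVP in the gas phase. For the whole step the calculation has a reaction energy of -106.6 kcal/mol between the separate, relaxed molecules of the two sides, in electronic energy at PBE0-D3(BJ)/def2-SVP//B3LYP-D3(BJ)/def2-SVP in the gas phase. With B3LYP-D3(BJ)/def2-SVP as the reference, PBE0-D3(BJ)/def2-SVP//B3LYP-D3(BJ)/def2-SVP gives a barrier, counted from the separated molecules, that is 1.1 kcal/mol lower, in electronic energy in the gas phase.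

And with that functional kept and the basis set changed? The same saddle point now comes out with a barrier of 4.9 kcal/mol above the separated molecules, in electronic energy at PBE0-D3(BJ)/def2-TZVP//B3LYP-D3(BJ)/def2-SVP in the gas phase. The whole step comes with a reaction energy of -102.0 kcal/mol between the separate, relaxed molecules of the two sides, in electronic energy at PBE0-D3(BJ)/def2-TZVP//B3LYP-D3(BJ)/def2-SVP in the gas phase. With B3LYP-D3(BJ)/def2-SVP as the reference, PBE0-D3(BJ)/def2-TZVP//B3LYP-D3(BJ)/def2-SVP moves the barrier, counted from the separated molecules, by no more than 0.7 kcal/mol, in electronic energy in the gas phase: the two values count as about the same.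

One level remains, a third functional on that same basis set: what does it give? The computed saddle point has a barrier of 8.9 kcal/mol above the separated molecules, in electronic energy at ωB97X-D/def2-TZVP//B3LYP-D3(BJ)/def2-SVP in the gas phase. The whole step carries a reaction energy of -98.0 kcal/mol between the separate, relaxed molecules of the two sides, in electronic energy at ωB97X-D/def2-TZVP//B3LYP-D3(BJ)/def2-SVP in the gas phase. With B3LYP-D3(BJ)/def2-SVP as the reference, ωB97X-D/def2-TZVP//B3LYP-D3(BJ)/def2-SVP gives a barrier, counted from the separated molecules, that is 4.7 kcal/mol higher, in electronic energy in the gas phase.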